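In `CC1(N)N[CH2:1][CH:8]1[OH:3]>>CC(N)(N[CH3:1])[CH:8]=[O:3]`, the hydroxyl group O3-H3 sits on C8, a ring carbon that also bears one hydrogen. C8 has two carbon neighbours in the ring: C1, a methylene carbon, and a quaternary carbon that carries a methyl group and an amino group. The ring of `CC1(N)N[CH2:1][CH:8]1[OH:3]` has four atoms, namely C1, C8, the quaternary carbon and a nitrogen bearing one hydrogen, and the molecule is an azetidine. This nitrogen links C1 to the quaternary carbon. The amino and methyl groups are bonded to no reacting atom; they sit one bond away from C8. Reactant and product are neutral isomers, and one molecule alone takes part in the step. By its class are meant the steps of two public data sets, computed anew, that share its pattern of bonds formed, broken and changed in order between the same elements. H3 passes from O3 to C1, two atoms that are both bonded to C8 in the reactant: O3-H3 breaks and the new bond C1-H3 forms. In the same step C1-C8 breaks, which opens the ring, and C8-O3 rises to a double bond. At the saddle point, C1, C8, O3 and H3 form a ring of four atoms. The bonds from the quaternary carbon to C8, to the nitrogen, to the amino group and to the methyl group stay in place, as does the bond from C1 to the nitrogen. The product `[CH3:1]NC(C)(N)[CH:8]=[O:3]` is an open-chain aldehyde: C8 is now a formyl carbon, still bearing its hydrogen, and C1 is now the methyl group of a methylamino substituent on the quaternary carbon. Gas phase, electronic energies, barriers from the minimum at the reactant end of the path; the geometries come from B3LYP-D3(BJ)/def2-SVP. From M06-2X/def2-TZVP to ωB97M-V/def2-TZVP this step's barrier goes from 78.8 kcal/mol to 78.6 kcal/mol: by -0.2 kcal/mol. Over 194 steps of the class, computed alike, that change has a median of -0.3 kcal/mol; its middle eight tenths run from -1.2 kcal/mol to 0.0 kcal/mol: this step lies inside that span. Between M06-2X/def2-TZVP and ωB97M-V/def2-TZVP the class's median move is small, -0.3 kcal/mol: on a next step of this class computed alike it is the allowance that counts: 0.9 kcal/mol around the barrier at M06-2X/def2-TZVP with the median added, as in eight of ten or more of these steps. On this step itself 78.8 kcal/mol with the median added gives 78.5 kcal/mol, 0.1 kcal/mol from the 78.6 kcal/mol at ωB97M-V/def2-TZVP: within that allowance; without the median added the miss is 0.2 kcal/mol; this step is itself among the 194 steps counted.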